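Study notes on one step, to reread later: `c1c(nc2ccc(cc2c1N[C@@H](C)C[NH2+:4][C@:6]([O-:9])(OC(C)(C)C)Oc1ccccc1)C)N1Cc2cc(F)ccc2CCC1.c1cc[nH:10][c:2](c1)=[O:3]>>Fc1cc2c(cc1)CCCN(C2)c1cc(c2cc(ccc2n1)C)N[C@H](C[NH:4][C@:6](Oc1ccccc1)([OH:9])OC(C)(C)C)C.[OH:3][c:2]1cccc[n:10]1`

The forecaster's first thought on seeing these structures was that the pyridone would act as a shuttle working at both of its ends at once. What happens here is a proton relay by way of 2-pyridone which converts a zwitterionic tetrahedral adduct into the neutral form.

First, what the drawing gives. O9-H10 and H4-O3 form, and N4-H4 and N10-H10 break. C6 carries O9, N4, a phenoxy group and a tert-butoxy group. In the substrate N4 bears the positive charge and O9 the negative one. In the products neither atom is charged, O9 carries the former H10, and O3 carries the former H4.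

Now the reasoning from those structures. To the forecaster, charges on neighbouring atoms around C6 would be very unfavourable in the gas phase. The forecaster reasoned that the alkoxide at O9 would be strongly basic and that the ammonium at N4 would be strongly acidic. It expected the loss of this charge separation to release a great deal of energy, even with the hydroxypyridine tautomer to pay for, mistaking that tautomer for the less stable one when in the gas phase it is slightly the more stable. The forecaster concluded that the step should be strongly downhill, with an early and shallow barrier. It judged that the cost would lie mainly in arranging the two partners, plus some entropy and zero-point effects. It also reasoned that proton motion should give up zero-point energy, which should trim the free energy barrier further.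

For the geometry, the forecaster expected the two transfers to be uneven. It argued that the alkoxide would be the strongest driving force, so H10 should have moved furthest, with N10-H10 stretched well beyond its normal length. The forecaster expected H4 to be behind H10, but moving toward O3 as O3 grew more basic. It pictured H4-O3 as a short contact and not a finished bond.

Both geometries and energies come from OrbMol v2, which is a neural network potential. Barriers start from the path's first minimum, in gas-phase free energy (298 K, 1 atm, low modes after Grimme); at the reactant end the molecules form one complex.

Energy of the step comes next. The step has a reaction energy that comes to -1.4 kcal/mol from the first minimum to the last, the products lying together as one complex. At this level, and from complex to complex, the step is less downhill than the forecaster expected. How high is the saddle point? The computation returns a barrier of 2.0 kcal/mol. The blind guess of 3.0 kcal/mol for the barrier came out 1.0 kcal/mol too high. Only one starting arrangement and conformer of the partners was followed.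

The geometry of the saddle point is the part I want to remember. GFN2-xTB gave the bond orders, of Wiberg's kind.

Pyridone side: the calculation shows N10-H10 at 1.05 Å at the path's start, against N10-H10 measuring 1.28 Å in the transition structure. The forecast of 1.30 Å for N10-H10 proved 0.02 Å too long. At N4 the optimised structures have N4-H4 measuring 1.05 Å at the reactant end, against N4-H4 measuring 1.22 Å at the saddle point. N10-H10 in the transition structure, 1.28 Å, is longer than N4-H4, 1.22 Å. The breaking pair carries a bond order of 0.51 for N4-H4 at the saddle and a bond order of 0.43 for N10-H10. The forming pair carries a bond order of 0.44 for O9-H10 and a bond order of 0.37 for H4-O3. The carbon-oxygen bonds at C6 and C2 belong in these notes too, with a bond order of 1.13 for C6-O9 and a bond order of 1.32 for O3-C2.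

On O9 the product has O9-H10 at 1.00 Å at the end of the path, against O9-H10 measuring 1.20 Å in the transition structure. On O3 the product has H4-O3 at 1.00 Å at the end of the path, against H4-O3 measuring 1.28 Å in the transition structure. The guess of 1.40 Å for H4-O3 proved 0.12 Å too long. The potential aims to copy ωB97M-V/def2-TZVPD. The energy of the saddle point was lowered by three tenths of a kcal/mol, a correction fitted to DFT on steps of this kind.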